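`CC(C)[C:2](=[N:5]\C)/[CH:3]=[C:9](/C)[O:6][C:4](C)=O`

Question: which bonds change in this step, and what barrier does it have? In the reactant an acetyl group sits on O6, with C4 as its carbonyl carbon and a methyl group on C4. O6 is attached to C9, which also bears a methyl group and is double-bonded to C3, a carbon with one hydrogen. C3 is joined to C2, which carries an isopropyl group and a double bond to N5, and N5 bears a methyl group. The reaction as drawn is `CC(C)[C:2](=[N:5]\C)/[CH:3]=[C:9](/C)[O:6][C:4](C)=O>>CC(C)/[C:2]([N:5](C)[C:4](C)=O)=[CH:3]/[C:9](C)=[O:6]`. As drawn, from left to right, this step is a 1,5-shift of an acyl group from oxygen to nitrogen. N5-C4 forms and O6-C4 breaks. Along the chain between them, C9-O6 rises to a double bond, C3-C9 drops to a single bond, C2-C3 rises to a double bond and N5-C2 drops to a single bond. The product has a new amide group, with N5 joined to C4, and O6 is now the ketone oxygen on C9. On geometries from B3LYP-D3(BJ)/def2-SVP throughout: electronic energies in the gas phase, with barriers from the reactant at its lowest located minimum. Between B3LYP-D3(BJ)/def2-SVP and B3LYP-D3(BJ)/def2-TZVP this step's barrier moves by +0.9 kcal/mol: from 5.7 kcal/mol to 6.6 kcal/mol. The 146 steps of its class computed alike show +2.0 kcal/mol in the median for that change, eight of ten between +0.8 kcal/mol and +2.7 kcal/mol: this step lies inside that span. The barrier at B3LYP-D3(BJ)/def2-TZVP of a next step computed alike is estimated by its barrier at B3LYP-D3(BJ)/def2-SVP with the class's median added, give or take 1.2 kcal/mol: of the steps counted, eight of ten or more bear that out. Taken as it is, this step's barrier at B3LYP-D3(BJ)/def2-SVP misses the one at B3LYP-D3(BJ)/def2-TZVP by 0.9 kcal/mol; the class's median added gives a sum of 7.7 kcal/mol, 1.1 kcal/mol away: within the allowance; for this one step adding the median widens the miss. This step belongs to the 146 steps counted.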